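`[CH2:9]=[N+:1]=[N-:7].Fc1c(F)c(F)c([C:6]#[CH:3])c(F)c1F>>Fc1c(F)c(F)c([C:6]2=[CH:3][N:7]=[N:1][CH2:9]2)c(F)c1F`

`[CH2:9]=[N+:1]=[N-:7].O=[N+]([O-])c1cccc([C:6]#[CH:3])c1>>O=[N+]([O-])c1cccc([C:6]2=[CH:3][N:7]=[N:1][CH2:9]2)c1`

Read from left to right, both reactions drawn here are of one class: each is a 1,3-dipolar cycloaddition of a diazo compound to an alkyne.

What stays the same in both reactions is the diazo partner and the way it meets the alkyne. The pentafluorophenyl member and the 3-nitrophenyl member each start from diazomethane, a chain of three atoms: the methylene carbon C9, the central nitrogen N1 with a formal plus charge, and the end nitrogen N7 with a formal minus charge. The other partner in each is a terminal alkyne, with a hydrogen on C3 and a benzene ring on C6. The two ends of the diazo chain add across the triple bond: C9-C6 forms and N7-C3 forms. C9-N1 drops to a single bond, and C6-C3 drops to a double bond. No bond is drawn as breaking outright, and no atom leaves.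

The one thing changed is the group on C6, so it sits directly on an atom that gains a bond. In the pentafluorophenyl member, that group is a benzene ring with fluorine on all five remaining ring carbons. In the 3-nitrophenyl member, it is a benzene ring with a nitro group meta to C6 and hydrogen on the other four ring carbons.

Each product is a ring of five atoms, running C6, C3, N7, N1, C9, with double bonds between C6 and C3 and between N7 and N1. C9 carries two hydrogens, C3 carries one, and the benzene ring stays on C6, next to C9.

Either member's barrier starts from the separated molecules; at 1.0 kcal/mol or less a gap counts as too close to call; the barriers are given in electronic energy, in the gas phase; each structure is the one optimised at B3LYP-D3(BJ)/def2-SVP, whatever the level of its energy.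

At B3LYP/def2-SVP one finds a barrier of 18.1 kcal/mol for the pentafluorophenyl member and of 19.4 kcal/mol for the 3-nitrophenyl member; the gap is 1.3 kcal/mol, and the lower barrier is the pentafluorophenyl member's.

At B3LYP-D3(BJ)/def2-SVP, the pentafluorophenyl member has a barrier of 12.4 kcal/mol and the 3-nitrophenyl member one of 13.7 kcal/mol; the pentafluorophenyl member's is the lower by 1.3 kcal/mol.

The pentafluorophenyl member's barrier moves by -5.7 kcal/mol from B3LYP/def2-SVP to B3LYP-D3(BJ)/def2-SVP, the 3-nitrophenyl member's by -5.7 kcal/mol; the gap, the 3-nitrophenyl member's barrier less the pentafluorophenyl member's, stays at +1.3 kcal/mol: unchanged to the tenth.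

Among 407 counted pairs that 380 reactions of the class form, the sizes of the moves have these medians: 7.0 kcal/mol for a barrier, 0.7 kcal/mol for a gap; for eight of ten gaps the move is 1.7 kcal/mol or less; where the gap is called at B3LYP/def2-SVP, in 283 pairs, the order holds at B3LYP-D3(BJ)/def2-SVP in 221, turns in 13 and is too close to call in 49; this pair is one of those counted.

Turning to a further pair of the class, the gap at B3LYP-D3(BJ)/def2-SVP is estimated as the gap at B3LYP/def2-SVP, plus or minus 1.7 kcal/mol in eight cases of ten; a single barrier is another matter: its median move, 7.0 kcal/mol, is at least twice the gap's, 0.7 kcal/mol; how true either level is lies outside these numbers.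

Worked on this pair: a move of 0.0 kcal/mol, within the allowance of 1.7 kcal/mol; the pair's order holds: the pentafluorophenyl member has the lower barrier at B3LYP/def2-SVP and at B3LYP-D3(BJ)/def2-SVP.

How often such an estimate holds was counted on some computed cases of the class; for further cases it may hold less often.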